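Start with what is drawn. The isocyanate `C[N:9]=[C:6]=O` has a methyl group on N9, and C6 sits between N9 and a terminal oxygen. Carbonic acid, `O[C:3](O)=[O:8]`, has two hydroxyl groups on C3 and the carbonyl oxygen O8. In the product `C[N:9]1[C:6](=O)[O:8][C:3]1(O)O` these four labelled atoms make up a four-membered ring, C3 keeps both hydroxyl groups, and C6 keeps its outer carbonyl oxygen. Two bonds form: N9-C3 closes and C6-O8 closes. The bond C3-O8 drops to a single bond, and N9-C6 drops to a single bond as well. Nothing breaks outright.

From the structures alone, the forecaster reasoned that C6 should be the spot most open to attack, since nitrogen and oxygen on either side would pull density away from it. It thought O8 the likeliest attacker, with its lone pairs and with the two hydroxyl groups expected to feed the carbonyl. The forecaster therefore expected the oxygen to bond to the isocyanate carbon ahead of the nitrogen closing onto the carbonate carbon. The forecaster argued that the hydroxyl groups should dull C3 toward attack, so the ring closure at nitrogen would trail. No separate intermediate was expected, since a charge-separated species should collapse directly without a medium to support it. The forecaster judged that the small ring should make the product costly, and it concluded that the saddle point would sit toward the product side. The climb was expected to be hard, since charge separation and a dulled carbonate carbon would both weigh on it.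

Now the path itself, from the reactant end. Two conventions come before anything else: the level is B3LYP-D3(BJ)/def2-SVP in the gas phase and the energies are given in electronic energy, unless something else is named; a barrier is counted from the complex of the two partners; and the bond orders are of Wiberg's kind, in the IAO basis. The thing to watch on the way to the top is the pair of gaps across the ring of four reacting atoms: 27% into the stretch of the path in which the bonds change, the electronic energy at B3LYP-D3(BJ)/def2-SVP in the gas phase stands at 30.2 kcal/mol above the complex of the two partners; N9-C3 is 2.20 Å long (bond order 0.09), C6-O8 is 1.90 Å long (0.23). Next, look at the same two contacts close to the summit, where 49% into that stretch the energy stands at 36.4 kcal/mol; N9-C3 is 2.01 Å long (bond order 0.32), C6-O8 is 1.68 Å long (0.51).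

How high is the summit? For this ring closure the calculation finds a barrier of 36.4 kcal/mol in electronic energy above the complex of the two partners at B3LYP-D3(BJ)/def2-SVP in the gas phase. A single-point check on the same geometries returns a barrier of 36.1 kcal/mol in electronic energy above the complex of the two partners at ωB97M-V/def2-TZVP//B3LYP-D3(BJ)/def2-SVP in the gas phase. On the height, the blind forecast of 38.0 kcal/mol for the barrier in electronic energy above the complex of the two partners at B3LYP-D3(BJ)/def2-SVP in the gas phase was 1.6 kcal/mol too high, which counts as a hit.

Where along the bond changes does the summit fall? The blind forecast that the transition state would be late does not hold: judged by how far the bond changes have come, the transition state is central. Is there any pause between the two closures? As to the course of the path, the forecast that the path would run in one stage holds: along the path the bonds change in one stage. That leaves the sequence of the two new bonds: the forecast that C6-O8 would change before N9-C3 along the path has the numbers leaning in its favour: they put C6-O8 ahead, though not by enough on every measure for a firm call.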